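The bonds to be made and broken are read from the labelled atoms of `C/[N:4]=[C:3](\c1ccc(-c2cccnc2)cc1)[N:1]=[N+:2]=[N-:8]>>C[n:4]1[c:3](-c2ccc(-c3cccnc3)cc2)[n:1][n:2][n:8]1`. As drawn, from left to right, this step is an azide-tetrazole ring closure. One bond has to be made, N4-N8, and no bond has to be broken outright. The reactant is an open-chain azide attached through N1 to C3, a carbon doubly bonded to N4. The azide unit runs N1, N2, N8: N2 carries the formal positive charge and the terminal N8 the formal negative charge. N4 bears a methyl group. C3 bears a para-disubstituted benzene ring, whose opposite position holds a pyridine ring, joined through the carbon meta to the pyridine nitrogen. As drawn, the methyl group on N4 lies on the same side of the N4-C3 double bond as this aryl group, and N1 lies on the opposite side. The atoms N4 and N8 stand at the two ends of a five-atom chain, N4, C3, N1, N2, N8. None of the bonds that change lies in the methyl group or in either aryl ring. The product is a tetrazole: N4-N8 closes a five-membered ring of four nitrogens and one carbon, with the methyl group on N4 and the aryl group on C3, and the formal charges are gone. In that ring written with localised bonds, C3-N1 rises to a double bond and N4-C3 and N1-N2 each drop to a single bond, while N2-N8 is drawn double on both sides. Both barriers are electronic energies in the gas phase, counted from the reactant at its lowest located minimum, on geometries from B3LYP-D3(BJ)/def2-SVP. This step's barrier is 13.0 kcal/mol at B3LYP-D3(BJ)/def2-SVP and 13.8 kcal/mol at ωB97M-V/def2-TZVP: it moves by +0.8 kcal/mol. The class's own record, 355 steps computed alike: a median move of -0.4 kcal/mol, eight of ten from -1.0 kcal/mol to +0.8 kcal/mol: this step lies at the upper edge of that span. Between B3LYP-D3(BJ)/def2-SVP and ωB97M-V/def2-TZVP the class's median move is small, -0.4 kcal/mol: on a next step of this class computed alike it is the allowance that counts: 1.2 kcal/mol around the barrier at B3LYP-D3(BJ)/def2-SVP with the median added, as in eight of ten or more of these steps. Held against this step: the sum, 12.6 kcal/mol, lies 1.2 kcal/mol from the barrier at ωB97M-V/def2-TZVP, 13.8 kcal/mol: inside the allowance.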